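`CCCc1cc[c:6]([N:5]=[N+:9]=[N-:3])[n:7]c1`

Let us start at one place on the board: the ring carbon para to C6, the carbon that carries the azide group. That para carbon is the one place we vary. Twelve groups go there: propyl, 4-pyridyl, isopropyl, 2-furyl, trifluoroacetyl, (methoxycarbonyl)methyl, acetoxy, 4-(trifluoromethyl)phenyl, oxazol-2-yl, cyclopropyl, phenyl and acetyl(methyl)amino. We draw the propyl member as our working example, `CCCc1ccc(N=[N+]=[N-])nc1`, and write the whole change underneath it: `CCCc1cc[c:6]([N:5]=[N+:9]=[N-:3])[n:7]c1>>CCCc1cc[c:6]2[n:5][n:9][n:3][n:7]2c1`.

What do all twelve share? Each starts as a pyridine with an azide group beside the ring nitrogen. N7 is that ring nitrogen, C6 is its neighbour, and N5, N9 and N3 make up the azide chain, counted outward from the ring. One bond forms, N7-N3. C6-N5 gains double-bond character. No bond breaks as drawn. The product carries two fused rings, the old six-membered one and a new five-membered one built from one carbon and four nitrogens.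

The varied group sits on none of the reacting atoms. Its ring carbon lies three bonds from C6 and two bonds from N7.

Now we sort the groups by what we can see at the point of attachment. Propyl, isopropyl, cyclopropyl and (methoxycarbonyl)methyl join the ring through a saturated carbon. Phenyl, 4-(trifluoromethyl)phenyl, 4-pyridyl, 2-furyl and oxazol-2-yl join it through a carbon of a second, unsaturated ring. Trifluoroacetyl joins through a carbonyl carbon. Acetoxy joins through oxygen and acetyl(methyl)amino through nitrogen, and each of those two holds a carbonyl group one atom out.

That leaves us with some open questions. How high is the barrier for these twelve? Do members with the same kind of attachment stand side by side? And which other quantity changes from member to member?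

Before we write any heights down, energies are given in electronic energy at ωB97M-V/def2-TZVP//B3LYP-D3(BJ)/def2-SVP in the gas phase, unless something else is named, and a barrier is counted from the reactant at its lowest located minimum. We set the members in pairs, and we begin with a straight chain beside a six-membered ring: the barrier in electronic energy above the reactant at its lowest located minimum at ωB97M-V/def2-TZVP//B3LYP-D3(BJ)/def2-SVP in the gas phase for the propyl member, 20.0 kcal/mol, and that for the 4-pyridyl member, 20.4 kcal/mol, are about the same. A branched chain and a five-membered ring come next: the barrier in electronic energy above the reactant at its lowest located minimum at ωB97M-V/def2-TZVP//B3LYP-D3(BJ)/def2-SVP in the gas phase for the isopropyl member, 20.4 kcal/mol, and that for the 2-furyl member, 20.2 kcal/mol, are about the same. Then we take two groups that each hold a carbonyl group: the barrier in electronic energy above the reactant at its lowest located minimum at ωB97M-V/def2-TZVP//B3LYP-D3(BJ)/def2-SVP in the gas phase for the trifluoroacetyl member, 20.6 kcal/mol, and that for the (methoxycarbonyl)methyl member, 20.0 kcal/mol, are about the same. We place the group bound through oxygen beside a ring with a trifluoromethyl group: the barrier in electronic energy above the reactant at its lowest located minimum at ωB97M-V/def2-TZVP//B3LYP-D3(BJ)/def2-SVP in the gas phase for the acetoxy member, 21.1 kcal/mol, and that for the 4-(trifluoromethyl)phenyl member, 20.4 kcal/mol, are about the same. A five-membered ring now meets a three-membered one: the barrier in electronic energy above the reactant at its lowest located minimum at ωB97M-V/def2-TZVP//B3LYP-D3(BJ)/def2-SVP in the gas phase for the oxazol-2-yl member, 20.2 kcal/mol, and that for the cyclopropyl member, 20.6 kcal/mol, are about the same. The remaining pair sets the plain ring beside the group bound through nitrogen: the barrier in electronic energy above the reactant at its lowest located minimum at ωB97M-V/def2-TZVP//B3LYP-D3(BJ)/def2-SVP in the gas phase for the acetyl(methyl)amino member, 21.9 kcal/mol, is higher than that for the phenyl member, 20.1 kcal/mol. Over the twelve we note a range of 1.9 kcal/mol between the lowest and the highest value of the barrier in electronic energy above the reactant at its lowest located minimum at ωB97M-V/def2-TZVP//B3LYP-D3(BJ)/def2-SVP in the gas phase in the series.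

For what comes now, by bond order is meant the Wiberg bond order in the IAO basis, by charge the IAO charge, at B3LYP-D3(BJ)/def2-SVP. Where does the saddle point stand on the path? The transition state is early in all twelve members.

We take one quantity at a time, and we begin with the charge on N3, the outer nitrogen of the azide chain. In rising order of the charge on N3 at the transition state: the (methoxycarbonyl)methyl member, -0.08 e, and the acetyl(methyl)amino member, -0.08 e, and the cyclopropyl member, -0.08 e, and the isopropyl member, -0.08 e, and the propyl member, -0.08 e, and the 2-furyl member, -0.07 e, and the 4-(trifluoromethyl)phenyl member, -0.07 e, and the 4-pyridyl member, -0.07 e, and the acetoxy member, -0.07 e, and the oxazol-2-yl member, -0.07 e, and the phenyl member, -0.07 e, about the same; the trifluoroacetyl member, -0.04 e.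

How long is the new bond at the saddle point? Taking three groups with different kinds of attachment, we write N7-N3 at 1.99 Å at the transition state of the isopropyl member, N7-N3 at 1.96 Å at the transition state of the trifluoroacetyl member and N7-N3 at 1.97 Å at the transition state of the acetyl(methyl)amino member.

How far has that bond come in terms of its order? For our working example, N7-N3 has covered 36% of the way to its product bond order at the transition state of the propyl member. On the ring with the trifluoroacetyl group, N7-N3 has covered 38% of the way to its product bond order at the transition state of the trifluoroacetyl member. With the group bound through nitrogen, N7-N3 has covered 37% of the way to its product bond order at the transition state of the acetyl(methyl)amino member.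

Now the reaction energy, product against reactant, for the same three groups. For our propyl example the calculation arrives at a reaction energy for the propyl member of -5.3 kcal/mol in electronic energy between the separate, relaxed molecules of the two sides at ωB97M-V/def2-TZVP//B3LYP-D3(BJ)/def2-SVP in the gas phase. With the trifluoroacetyl group on the ring we write down a reaction energy for the trifluoroacetyl member of -2.3 kcal/mol in electronic energy between the separate, relaxed molecules of the two sides at ωB97M-V/def2-TZVP//B3LYP-D3(BJ)/def2-SVP in the gas phase. The group bound through nitrogen brings us to a reaction energy for the acetyl(methyl)amino member of -3.2 kcal/mol in electronic energy between the separate, relaxed molecules of the two sides at ωB97M-V/def2-TZVP//B3LYP-D3(BJ)/def2-SVP in the gas phase.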